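The drawing comes first: `CC(C)O[C:6](=[O:8])[CH:9]=[C:10]=[O:5].[CH:3]#[CH:1]>>CC(C)O[c:6]1[o:8][cH:3][cH:1][c:10](=[O:5])[cH:9]1`. An isopropoxy group sits on C6, and C6 also carries the carbonyl oxygen O8. C6 is joined through the methine carbon C9 to the ketene carbon C10, which carries O5. The alkyne partner has only hydrogens on its two carbons, C1 and C3. Two bonds form, O8-C3 and C10-C1. The product on the right is a six-membered ring with one oxygen in it. O5 stays outside that ring as a carbonyl oxygen on C10, and the isopropoxy group stays on C6.

As drawn, from left to right, this step is a [4+2] cycloaddition of an alpha-oxoketene with an alkyne to a 4H-pyran-4-one.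

From the structures one would expect the central ketene carbon C10 to be strongly electrophilic and O8 to be a reasonable nucleophilic end. The isopropoxy group should donate into the ester end and help polarise the system. The forecaster reasoned that the unactivated alkyne would offer no help and would have to bend. The forecaster reasoned that two sigma bonds and a stabilised ring would replace the two pi bonds of the alkyne and the ketene cumulene, which should make the step strongly exothermic.

Before any figure, note that what follows is electronic energy at ωB97M-V/def2-TZVP on geometries from B3LYP-D3(BJ)/def2-SVP in the gas phase wherever nothing else is named, with each barrier counted from the separated molecules. For the climb to the saddle point, the calculation finds a barrier of 25.5 kcal/mol in electronic energy above the separated molecules at ωB97M-V/def2-TZVP//B3LYP-D3(BJ)/def2-SVP in the gas phase. The blind forecast of 27.0 kcal/mol for the barrier in electronic energy above the separated molecules at ωB97M-V/def2-TZVP//B3LYP-D3(BJ)/def2-SVP in the gas phase was 1.5 kcal/mol too high, which counts as a hit.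

That same saddle point can be quoted in other kinds of energy. Zero-point energy comes in next and leaves a barrier of 26.6 kcal/mol in electronic energy with zero-point energy above the separated molecules at ωB97M-V/def2-TZVP//B3LYP-D3(BJ)/def2-SVP in the gas phase. Next comes a barrier of 25.8 kcal/mol in enthalpy above the separated molecules at ωB97M-V/def2-TZVP//B3LYP-D3(BJ)/def2-SVP in the gas phase. After that stands a barrier of 36.6 kcal/mol in free energy (harmonic, 1 atm) above the separated molecules at ωB97M-V/def2-TZVP//B3LYP-D3(BJ)/def2-SVP in the gas phase. The low modes, handled apart, give a barrier of 36.9 kcal/mol in free energy (low modes after Grimme, 1 atm) above the separated molecules at ωB97M-V/def2-TZVP//B3LYP-D3(BJ)/def2-SVP in the gas phase.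

A free energy for dissolved molecules refers every species to a standard state of a mole per litre. Switching the standard state gives a barrier of 34.7 kcal/mol in free energy (harmonic, 1 M) above the separated molecules at ωB97M-V/def2-TZVP//B3LYP-D3(BJ)/def2-SVP in the gas phase. The same switch with the low modes handled apart gives a barrier of 35.0 kcal/mol in free energy (low modes after Grimme, 1 M) above the separated molecules at ωB97M-V/def2-TZVP//B3LYP-D3(BJ)/def2-SVP in the gas phase.

The same geometries can also go through other levels of theory. The barrier in electronic energy above the separated molecules in the gas phase, always with the saddle point and the minima on both sides as optimised at B3LYP-D3(BJ)/def2-SVP, comes to 17.4 kcal/mol at B3LYP-D3(BJ)/def2-SVP, 20.0 kcal/mol at B3LYP/6-31G(d), 21.0 kcal/mol at B3LYP-D3(BJ)/def2-TZVP, 19.6 kcal/mol at PBE0-D3(BJ)/def2-TZVP and 25.5 kcal/mol at ωB97M-V/def2-TZVP. Taking the comparisons in turn, set against B3LYP-D3(BJ)/def2-SVP, B3LYP/6-31G(d)//B3LYP-D3(BJ)/def2-SVP raises the barrier, counted from the separated molecules, by 2.6 kcal/mol, both in electronic energy in the gas phase. Next, set against B3LYP-D3(BJ)/def2-SVP, B3LYP-D3(BJ)/def2-TZVP//B3LYP-D3(BJ)/def2-SVP raises the barrier, counted from the separated molecules, by 3.6 kcal/mol, both in electronic energy in the gas phase. The third comparison is of the same kind: set against B3LYP-D3(BJ)/def2-SVP, PBE0-D3(BJ)/def2-TZVP//B3LYP-D3(BJ)/def2-SVP raises the barrier, counted from the separated molecules, by 2.2 kcal/mol, both in electronic energy in the gas phase.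

Now to where the step leads. The path closes with a reaction energy in electronic energy between the minima at the two ends of the path at ωB97M-V/def2-TZVP//B3LYP-D3(BJ)/def2-SVP in the gas phase that comes to -39.4 kcal/mol. The same path shows a reaction energy in electronic energy between the minima at the two ends of the path at B3LYP-D3(BJ)/def2-SVP in the gas phase that comes to -44.8 kcal/mol. The step shows a reaction energy in electronic energy between the separate, relaxed molecules of the two sides at ωB97M-V/def2-TZVP//B3LYP-D3(BJ)/def2-SVP in the gas phase that comes to -43.9 kcal/mol. The blind forecast of -55.0 kcal/mol for the reaction energy in electronic energy between the separate, relaxed molecules of the two sides at ωB97M-V/def2-TZVP//B3LYP-D3(BJ)/def2-SVP in the gas phase was 11.1 kcal/mol too low.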